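The structures as drawn already define the problem. In `Clc1ccc([N:9]=[N+:3]=[N-:5])cc1`, N9 bears the para-chlorophenyl group, N3 stands in the middle of the chain of three nitrogens with the formal positive charge, and N5 is the unsubstituted terminal nitrogen with the formal negative charge. In `CO[CH:8]=[CH2:2]`, the methoxy oxygen is bonded to C8, and C8 is doubly bonded to the methylene end, C2.

Two new bonds must form, one at each end of the azide chain, and the pairing can go two ways. One pairing, drawn as `Clc1ccc([N:9]=[N+:3]=[N-:5])cc1.CO[CH:8]=[CH2:2]>>CO[C@H:8]1[N:5]=[N:3][N:9](c2ccc(Cl)cc2)[CH2:2]1`, is the substituted carbon at terminal nitrogen path. There N9-C2 forms and N5-C8 forms, giving `CO[C@@H]1CN(c2ccc(Cl)cc2)N=N1`. The rival pairing, drawn as `Clc1ccc([N:9]=[N+:3]=[N-:5])cc1.CO[CH:8]=[CH2:2]>>CO[C@H:8]1[N:9](c2ccc(Cl)cc2)[N:3]=[N:5][CH2:2]1`, is the substituted carbon at substituted nitrogen path. There N9-C8 forms and N5-C2 forms, giving `CO[C@@H:8]1[CH2:2][N:5]=[N:3][N:9]1c1ccc(Cl)cc1`. Each product holds a five-membered ring of N9, N3, N5, C2 and C8, and the two differ in which ring carbon is bonded to N9 and which to N5. The carbon-carbon and N9-N3 double bonds drop to single bonds in each path, and N3 makes no new bond in either.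

From these structures the forecaster reasoned that the methoxy group would push electron density onto C2. C2 should then be the nucleophilic end of the alkene, and C8 should be the end that would bear positive charge. The forecaster reasoned that the alkene's filled orbital would interact with the azide's empty orbital, and mistakenly took this orbital to have its largest lobe on N9, though in an azide the end with the larger lobe is the terminal nitrogen, N5. On the forecaster's premise, the best pairing should put C2 onto N9 and C8 onto N5. From the same mistaken premise, the forecaster argued that the opposite pairing would mismatch the charges at both ends. The forecaster expected that the substituted carbon at terminal nitrogen path would have the lower barrier, and that the gap between the two barriers would be clear.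

Energies are given in electronic energy at ωB97M-V/def2-TZVP//B3LYP-D3(BJ)/def2-SVP in the gas phase and a barrier is counted from the separated molecules, unless something else is named. As to the ordering of the two paths, the blind forecast that the substituted carbon at terminal nitrogen path would have the lower barrier does not hold: the barrier in electronic energy above the separated molecules at ωB97M-V/def2-TZVP//B3LYP-D3(BJ)/def2-SVP in the gas phase on the substituted carbon at substituted nitrogen path, 19.5 kcal/mol, is lower than that on the substituted carbon at terminal nitrogen path, 23.7 kcal/mol. The blind forecast of 4.0 kcal/mol for the gap by which the substituted carbon at terminal nitrogen path would lie below the other, both barriers taken in electronic energy above the separated molecules at ωB97M-V/def2-TZVP//B3LYP-D3(BJ)/def2-SVP in the gas phase, came out 8.2 kcal/mol too large.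

What the drawings leave open is how far each new bond has come at the saddle point, and how the charge is shared out there. Bond orders are Wiberg bond orders in the IAO basis and charges are IAO charges, at B3LYP-D3(BJ)/def2-SVP. On each path the reacting atoms form a ring of five atoms at the saddle point. The transition state is early in both paths. The optimised structure of one path has its new bonds at 2.27 Å for N9-C8 and 2.05 Å for N5-C2 at the transition state of the substituted carbon at substituted nitrogen path. N5-C2 is further along than N9-C8 at the transition state of the substituted carbon at substituted nitrogen path. The rival saddle point has 2.12 Å for N9-C2 and 2.16 Å for N5-C8 at the transition state of the substituted carbon at terminal nitrogen path.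

Now the two barriers can be set side by side. In the calculation, the barrier in electronic energy above the separated molecules at ωB97M-V/def2-TZVP//B3LYP-D3(BJ)/def2-SVP in the gas phase of the substituted carbon at terminal nitrogen path lies 4.2 kcal/mol above that of the substituted carbon at substituted nitrogen path. The substituted carbon at substituted nitrogen path is favoured over the substituted carbon at terminal nitrogen path, of the paths computed. For the two products, the reaction energy in electronic energy between the separate, relaxed molecules of the two sides at ωB97M-V/def2-TZVP//B3LYP-D3(BJ)/def2-SVP in the gas phase on the substituted carbon at substituted nitrogen path, -31.8 kcal/mol, is lower than that on the substituted carbon at terminal nitrogen path, -29.2 kcal/mol. For the energies of the geometry calculation, the barrier in electronic energy above the separated molecules at B3LYP-D3(BJ)/def2-SVP in the gas phase on the substituted carbon at substituted nitrogen path, 12.5 kcal/mol, is lower than that on the substituted carbon at terminal nitrogen path, 17.3 kcal/mol.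

The remaining question concerns the reacting atoms at the two saddle points. The two carbons carry 0.12 e on C8 at the transition state of the substituted carbon at substituted nitrogen path and -0.35 e on C2. Their counterparts are 0.06 e on C8 at the transition state of the substituted carbon at terminal nitrogen path and -0.28 e on C2. At the terminal nitrogen, the charge on N5 at the transition state of the substituted carbon at substituted nitrogen path, -0.16 e, is more positive than that at the transition state of the substituted carbon at terminal nitrogen path, -0.19 e. At the substituted nitrogen, the charge on N9 at the transition state of the substituted carbon at substituted nitrogen path, -0.22 e, is more negative than that at the transition state of the substituted carbon at terminal nitrogen path, -0.17 e. Does the charge on N9 at the transition state go along with the barrier in this pair?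

In this pair the lower barrier in electronic energy above the separated molecules at ωB97M-V/def2-TZVP//B3LYP-D3(BJ)/def2-SVP in the gas phase goes with the more negative charge on N9 at the transition state.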